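`COc1ccc([C:1]2=[CH:8][S:9][C@@H:7]2C)cc1>>COc1ccc(/[C:1]([CH:8]=[S:9])=[CH:7]\C)cc1`

`C[C@H:7]1[S:9][CH:8]=[C:1]1Oc1ccccc1>>C/[CH:7]=[C:1](\Oc1ccccc1)[CH:8]=[S:9]`

Each of the two reactions drawn here, read from left to right, is a four-electron ring opening of a 2H-thiete.

The four-membered ring is the same in the 4-methoxyphenyl member and the phenoxy member: it holds C1, C8, S9 and C7, with a double bond between C1 and C8. S9 stands between C8 and C7, and C7 closes the ring back to C1. C7 bears a methyl group and a hydrogen, and C8 bears a hydrogen. In both reactions S9-C7 breaks and the ring opens to a chain, with no new link between atoms that were apart. S9-C8 rises to a double bond, C1-C7 rises to a double bond, and C8-C1 drops to a single bond. The one group that differs stands on C1. In the 4-methoxyphenyl member it is a benzene ring joined to C1 through a ring carbon, with a methoxy group opposite that link; in the phenoxy member it is a phenyl ring joined to C1 through an oxygen atom. C1 keeps its three neighbours as drawn and sits next to C7, one end of the bond that breaks. Each product is an open chain in which C1 carries that group, a double bond to C7, which keeps its methyl group, and C8, which ends the chain as a thioaldehyde with S9.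

Both kinds of energy are computed on one set of geometries, optimised at B3LYP-D3(BJ)/def2-SVP, with the harmonic frequencies from there; the numbers compared are barriers at B3LYP-D3(BJ)/def2-SVP in the gas phase; a gap is called only where it is larger than 1.0 kcal/mol; both members' barriers are counted from the reactant at its lowest located minimum; the free energies are for 298.15 K, each molecule taken as an ideal gas at 1 atm. In electronic energy the calculation gives 22.3 kcal/mol for the 4-methoxyphenyl member and 21.3 kcal/mol for the phenoxy member: the two lie 1.0 kcal/mol apart, too close to call. In free energy, the 4-methoxyphenyl member has a barrier of 20.8 kcal/mol and the phenoxy member one of 19.7 kcal/mol; between the two lies a gap of 1.1 kcal/mol, the phenoxy member being the lower. The change from electronic energy to free energy moves the 4-methoxyphenyl member's barrier by -1.5 kcal/mol and the phenoxy member's by -1.6 kcal/mol; the phenoxy member's barrier less the 4-methoxyphenyl member's makes a gap of -1.0 kcal/mol before the change and of -1.1 kcal/mol after, a move of 0.1 kcal/mol. Across 123 counted pairs of 100 reactions in this class, the median size of a barrier's move is 1.2 kcal/mol, that of a gap's move 0.2 kcal/mol; 0.5 kcal/mol or less is the move of eight gaps in ten; taken over the 78 pairs whose gap is called in electronic energy: the same order in free energy in 75, the other order in none, too close to call in 3; the class's count takes in this pair too. With a further pair of the class in view, the gap in electronic energy carries over to free energy as it is, within 0.5 kcal/mol in eight cases of ten; a barrier by itself moves by 1.2 kcal/mol in the median, at least twice as far as a gap (0.2 kcal/mol); what is counted is what the change of the kind of energy does to a pair's gap, not the error of the harmonic treatment. Worked on this pair: a move of 0.1 kcal/mol, within the allowance of 0.5 kcal/mol; and an order that cannot be called in electronic energy is called in free energy: the lower barrier is the phenoxy member's.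

How often such an estimate holds was counted on some computed cases of the class; for further cases it may hold less often.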